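The bonds to be made and broken stand in the labelled reaction `CO[CH2:7][CH2:5][O:3][C:9](SC)=[S:8]>>CO[CH:7]=[CH2:5].CS[C:9](=[O:3])[SH:8]`. As drawn, from left to right, this step is a Chugaev elimination. H7-S8 forms, while H7-C7 and C5-O3 break. In the reactant, C5 is a methylene carbon bound to C7 and to O3, and O3 links it to C9. C9 carries S8 as a thiocarbonyl sulfur and also bears a methylthio group. C7 bears H7, a second hydrogen and a methoxy group. At the saddle point the reacting atoms H7, C7, C5, O3, C9 and S8 form a ring of six atoms. In `[CH2:5]=[CH:7]OC`, C7-C5 rises to a double bond, with the methoxy group on C7. In `CS[C:9](=[O:3])[SH:8]`, O3-C9 rises to a double bond, C9-S8 drops to a single bond, and S8 bears the former H7. Gas phase, electronic energies, barriers from the reactant at its lowest located minimum; the geometries come from B3LYP-D3(BJ)/def2-SVP. Between B3LYP/def2-SVP and B3LYP-D3(BJ)/def2-SVP this step's barrier moves by -1.4 kcal/mol: from 40.8 kcal/mol to 39.4 kcal/mol. Eight of ten of the 105 steps of its class computed alike show a move between -1.7 kcal/mol and +0.7 kcal/mol, with a median of -0.4 kcal/mol: this step lies inside that span. The class's median move is small, -0.4 kcal/mol, so it is the allowance that counts; what carries over to a next step computed alike is the barrier at B3LYP/def2-SVP plus the class's median, with an allowance of 1.3 kcal/mol, as an estimate of the barrier at B3LYP-D3(BJ)/def2-SVP: it held in eight of ten or more of these steps. Left as it stands, this step's 40.8 kcal/mol at B3LYP/def2-SVP lies 1.4 kcal/mol from its barrier at B3LYP-D3(BJ)/def2-SVP; with the median added the sum reads 40.4 kcal/mol and misses by 1.0 kcal/mol: within the allowance. This step belongs to the 105 steps counted.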